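On seeing `c1ccc([C:8]#[N+:4][S-:9])cc1.c1coc([C:3]#[CH:6])n1>>c1ccc(-[c:8]2[n:4][s:9][cH:6][c:3]2-c2ncco2)cc1`, the forecaster thought first that sulfur should make long bonds.

The step drawn here, read from left to right, is a 1,3-dipolar cycloaddition of a nitrile sulfide to an alkyne.

Partner A is `[S-:9][N+:4]#[C:8]c1ccccc1`, which bears N4, C8 and S9, and partner B is `[CH:6]#[C:3]c1ncco1`, which bears C3 and C6. In partner A, C8 bears the phenyl group and is triple-bonded to N4, and N4 is bonded to S9, with a formal positive charge on N4 and a formal negative charge on S9. In partner B, C3 and C6 are joined by a triple bond; C3 bears the oxazole ring and C6 bears a hydrogen. Two bonds form, C8-C3 and S9-C6. The new ring of the product has five atoms, and its two neighbouring carbons carry the phenyl group and the oxazole ring.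

What lengths should the new contacts have at the transition state? The forecaster expected S9-C6 to be the longer of the two for that reason.

How far along the path should the transition state lie? The forecaster reasoned that both bonds would still be far from their product lengths. It concluded that a strongly exergonic step should reach its transition state early.

How high should the barrier be? The forecaster judged nitrile sulfides to be reactive dipoles, so the electronic barrier should be modest. It reasoned that two molecules joining into one would pay a further price in free energy.

The calculation takes these questions in turn, beginning with the lengths. The optimised saddle point has C8-C3 at 2.40 Å at the transition state. The forecast of 2.35 Å for C8-C3 was 0.05 Å too short, which counts as a hit. For the sulfur contact it has S9-C6 at 2.51 Å. The forecast of 2.45 Å for S9-C6 was 0.06 Å too short, which counts as a hit. Then come C8-C3 at 1.45 Å at the product end of the path and S9-C6 at 1.71 Å.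

How far have the bonds come at the saddle point? Charges are IAO charges and bond orders are Wiberg bond orders in the IAO basis, at B3LYP-D3(BJ)/def2-SVP. The calculation finds a bond order of 0.20 for C8-C3 at the transition state and a bond order of 0.32 for S9-C6. The two drawn multiple bonds show a bond order of 2.19 for C8-N4 and a bond order of 2.51 for C3-C6. C8-C3 has made 17% of its change in bond order, and S9-C6 has made 25% of its change in bond order. On average the two forming bonds stand at 21% of their change in bond order. The blind forecast that the transition state would be early holds: this is an early transition state.

Which way does charge move at that point? Partner A has given up 0.14 e of charge at the transition state, and partner B has taken up 0.14 e of charge at the transition state.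

Energies come next. What follows is free energy (low modes after Grimme, 1 M) at ωB97M-V/def2-TZVP on geometries from B3LYP-D3(BJ)/def2-SVP in the gas phase, with each barrier counted from the separated molecules, wherever nothing else is named. Which orbital pair stands closer? The gap from the HOMO of partner A to the LUMO of partner B at B3LYP-D3(BJ)/def2-SVP, 4.4 eV, is smaller than the gap from the HOMO of partner B to the LUMO of partner A at B3LYP-D3(BJ)/def2-SVP, 4.8 eV.

How much energy lies between the two sides of the step? Here the calculation arrives at a reaction energy that comes to -72.4 kcal/mol between the separate, relaxed molecules of the two sides, in free energy (low modes after Grimme, 1 M) at ωB97M-V/def2-TZVP//B3LYP-D3(BJ)/def2-SVP in the gas phase.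

What does the saddle point cost the two molecules? The 13.6 kcal/mol of electronic energy to distort partner A, the 9.7 kcal/mol of electronic energy to distort partner B and the electronic interaction energy of -18.8 kcal/mol between them add up to the barrier of 4.5 kcal/mol in electronic energy above the separated molecules at B3LYP-D3(BJ)/def2-SVP in the gas phase.

And the free-energy barrier itself? On the geometries optimised at B3LYP-D3(BJ)/def2-SVP, the saddle point's and those of the minima on both sides, the barrier in free energy (low modes after Grimme, 1 M) above the separated molecules in the gas phase comes to 16.3 kcal/mol at B3LYP-D3(BJ)/def2-SVP, 16.5 kcal/mol at B3LYP-D3(BJ)/6-31G(d), 21.4 kcal/mol at M06-2X/def2-TZVP, 21.8 kcal/mol at ωB97X-D/def2-TZVP and 19.1 kcal/mol at ωB97M-V/def2-TZVP. The blind forecast of 23.0 kcal/mol for the barrier in free energy (low modes after Grimme, 1 M) above the separated molecules at ωB97M-V/def2-TZVP//B3LYP-D3(BJ)/def2-SVP in the gas phase was 3.9 kcal/mol too high.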